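`c1(Oc2ccc(cc2)NC(=O)[CH2:7][N:5]2[CH2:8][C@H:4]([CH2:6][CH2:3][CH2:1]2)[CH3:2])cc(=O)oc2c1cccc2`

A: A piperidine ring carries on its nitrogen N5 the methylene C7, which leads to an amide; the amide nitrogen sits on a benzene ring, and the opposite end of that ring reaches a coumarin through an ether oxygen. `c1(Oc2ccc(cc2)NC(=O)[CH2:7][N:5]2[CH2:8][C@H:4]([CH2:6][CH2:3][CH2:1]2)[CH3:2])cc(=O)oc2c1cccc2`

B: What happens to it?

A: No bond forms or breaks: this is a piperidine ring moving out of its chair. The atoms C4-C8-N5-C1-C3-C6 form the moving part.

B: How do the two groups on the ring stand?

A: C2 on C4 is equatorial and C7 on N5 is equatorial in the starting chair. The two minima are a chair and a twist-boat.

B: Where do the numbers come from?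

A: Behind both geometries and energies stands OrbMol v2, a neural network potential. A forecaster saw only the drawing and the motion.

B: The forecaster took the chair with both groups equatorial as the most comfortable arrangement, and any departure from it had to cost energy. The ring looked like a saturated carbocycle with a carbon replaced by nitrogen, and the forecaster thought the shorter carbon–nitrogen bonds and the easily deformed pyramid at N5 softened the torsions around C8-N5-C1, putting the cost near or marginally below that of the parent carbocycle. The barrier was traced to a half-chair-like geometry where eclipsing peaked, and passing that flattening through N5 was judged cheaper than placing it at the C3-C6 end. The methyl C2 was assigned a little extra strain as it was pushed through eclipsing with its ring neighbours. The amide hydrogen was pictured leaning toward the lone pair on N5, a weak contact taken to survive as N5 adjusted its pyramid, while the aryl ether and coumarin unit were dismissed as spectators. In the twist-boat the forecaster saw both groups on pseudo-equatorial sites with a small flagpole-like penalty left over, and settled on an end well above the start and a barrier clearly above that end.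

A: What did the calculation find?

B: Barriers start from the starting minimum, as gas-phase electronic energy, where nothing else is named. The path crosses a saddle point 11.1 kcal/mol above the start in electronic energy and costs 11.4 kcal/mol as the free energy of activation at 298 K (Grimme's treatment of low modes). The path began from one initial conformer.

A: How did the forecast of that barrier fare?

B: The guess for the barrier in electronic energy, 10.8 kcal/mol, proved 0.3 kcal/mol too low.

A: Where does the path end?

B: The step ends 6.0 kcal/mol above its start in electronic energy. In free energy at 298 K the end lies at 6.1 kcal/mol against the start. The guess of 6.0 kcal/mol for end minus start in electronic energy met the computed value. The path also has a return barrier of 5.1 kcal/mol in electronic energy.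

A: What stands behind those energies?

B: The potential was trained to match ωB97M-V/def2-TZVPD.

A: What does the ring do along the path?

B: The ring's puckering amplitude is 0.57 Å in the chair, 0.59 Å at the top of the barrier and 0.79 Å in the twist-boat. In the chair the angle sum at N5 is about 335°, at the top of the barrier 331°, in the twist-boat about 335°.

A: What stayed outside the run?

B: Other ways out of this chair, and the other chair, were not computed.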